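`COc1ccc(/[C:2](=[N:8]\C)[O:6][C:5](C)=O)cc1`

C2 carries a benzene ring with a methoxy group para to it, a double bond to N8 and a single bond to O6; N8 bears a methyl group, and O6 is tied to C5, the carbonyl carbon of an acetyl group: `COc1ccc(/[C:2](=[N:8]\C)[O:6][C:5](C)=O)cc1>>COc1ccc([C:2]([N:8](C)[C:5](C)=O)=[O:6])cc1`. The step drawn here, read from left to right, is a Mumm rearrangement.

The molecule on the left is an isoimide, with C2 and N8 forming an imine unit and O6 linking C2 to the acetyl group. The molecule on the right is an imide: N8 is bonded to three carbons, namely C2, C5 and the methyl carbon, and carries a para-methoxybenzoyl group and an acetyl group. This molecule holds two carbonyl groups, one at C2 and one at C5, where the left side has the one at C5 alone. On the product side N8-C5 is a new bond, and O6-C5 is gone. C5 passes from O6 to N8, two atoms that are both bonded to C2. C2-O6 rises to a double bond, and O6 becomes the carbonyl oxygen of the benzoyl unit. C2-N8 drops to a single bond, and N8 becomes an amide nitrogen. O6 has two bonded partners on the left, C2 and C5, and C2 alone on the right. N8 has two bonded partners on the left and three on the right.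

The energies are electronic, in the gas phase; the geometries come from B3LYP-D3(BJ)/def2-SVP and stay the same at both levels; by reaction energy is meant the difference between the reactant and the product, each at its lowest located minimum. This step's reaction energy is -19.4 kcal/mol at B3LYP-D3(BJ)/def2-SVP and -16.7 kcal/mol at ωB97M-V/def2-TZVP; the shift is +2.7 kcal/mol. In this class, with 147 steps counted, the median shift is +2.3 kcal/mol, with eight of ten between +1.5 kcal/mol and +3.1 kcal/mol; this step, one of those counted, lies inside that span. As to a further step of the class, its reaction energy at B3LYP-D3(BJ)/def2-SVP plus 2.3 kcal/mol stands for the one at ωB97M-V/def2-TZVP; 0.8 kcal/mol is the margin (how far that span reaches from its median); the margin is on the shift between the two levels alone, not on how accurate either level is. On this step: -19.4 kcal/mol plus 2.3 kcal/mol gives -17.1 kcal/mol; at ωB97M-V/def2-TZVP the calculation gives -16.7 kcal/mol, a gap of 0.4 kcal/mol, inside the margin.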